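`CC(C)(C)c1c[n:8][c:9]([N:4]=[N+:5]=[N-:7])s1>>CC(C)(C)c1c[n:8]2[c:9](s1)[n:4][n:5][n:7]2`

`COc1c[n:8][c:9]([N:4]=[N+:5]=[N-:7])s1>>COc1c[n:8]2[c:9](s1)[n:4][n:5][n:7]2`

As drawn, from left to right, either reaction is an azide-tetrazole ring closure.

The two structures differ at a single position: the tert-butyl member carries a tert-butyl group on a ring carbon, and the methoxy member carries a methoxy group on that same ring carbon. Each reactant is a thiazole, a five-membered ring of one sulfur, three carbons and the nitrogen N8. C9 stands between N8 and the sulfur and bears the azide chain N4, N5, N7, attached through N4. The terminal azide nitrogen N7 bonds to the ring nitrogen N8: N8-N7 forms, and it is the one new bond of either reaction. As drawn, no bond breaks, and the chain stays attached to C9. The changed group sits on the ring carbon bonded to the sulfur. The other ring neighbour of that carbon is an unlabelled carbon bearing hydrogen, which is bonded to N8. The group's carbon is thus neither a reacting atom nor bonded to one. Each product is a fused bicycle: a new five-membered ring of C9, N4, N5, N7 and N8 shares the N8-C9 bond with the thiazole ring. The formal charges drawn on N5 and N7 in the azide are absent from the products.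

The barriers are given in electronic energy, in the gas phase; a barrier means, for both members, the height above the reactant at its lowest located minimum; which barrier is the lower is said only for gaps over 1.0 kcal/mol; both levels use one set of geometries, optimised at B3LYP-D3(BJ)/def2-SVP. At M06-2X/def2-TZVP one finds a barrier of 25.6 kcal/mol for the tert-butyl member and of 26.7 kcal/mol for the methoxy member, a gap of 1.1 kcal/mol with the tert-butyl member as the lower. At ωB97M-V/def2-TZVP the calculation gives 21.6 kcal/mol for the tert-butyl member and 22.7 kcal/mol for the methoxy member; between the two lies a gap of 1.1 kcal/mol, the tert-butyl member being the lower. The change from M06-2X/def2-TZVP to ωB97M-V/def2-TZVP moves the tert-butyl member's barrier by -4.0 kcal/mol and the methoxy member's by -4.0 kcal/mol: taken as the methoxy member's barrier less the tert-butyl member's, the gap is +1.1 kcal/mol before the change and after, the same to the tenth. Across 424 counted pairs of 368 reactions in this class, the median size of a barrier's move is 3.5 kcal/mol, that of a gap's move 0.1 kcal/mol; 0.1 kcal/mol or less is the move of eight gaps in ten; of the 58 pairs whose gap is called at M06-2X/def2-TZVP, the order at ωB97M-V/def2-TZVP is the same in 51, the reverse in none and too close to call in 7; the count takes in this pair too. When a further pair of the class is taken up, take the gap at M06-2X/def2-TZVP as the estimate of the gap at ωB97M-V/def2-TZVP, usually to within 0.1 kcal/mol; a single barrier is another matter: its median move, 3.5 kcal/mol, is at least twice the gap's, 0.1 kcal/mol; what is counted is what the change of level does to a pair's gap, not the error of either level. This pair's own move of the gap, 0.0 kcal/mol, lies within the 0.1 kcal/mol that covers eight cases of ten; the tert-butyl member has the lower barrier at M06-2X/def2-TZVP and at ωB97M-V/def2-TZVP alike: the order holds.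

How often such an estimate holds was counted on some computed cases of the class; for further cases it may hold less often.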